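`C[Si:5](C)(C)[C@H:9]1[CH:4]=[CH:3][CH:2]=[C:1]1c1ncco1`

The core is a five-membered carbon ring. C9 is its saturated carbon and carries one hydrogen and the trimethylsilyl group, bound through Si5. Its neighbour C1 is a diene carbon that carries the oxazole ring and no hydrogen. The reaction as drawn: `C[Si:5](C)(C)[C@H:9]1[CH:4]=[CH:3][CH:2]=[C:1]1c1ncco1>>C[Si:5](C)(C)[C@@:1]1(c2ncco2)[CH:9]=[CH:4][CH:3]=[CH:2]1`. Si5-C9 breaks and Si5-C1 forms. C1-C2 drops to a single bond and C2-C3 rises to a double bond. C3-C4 drops to a single bond and C9-C4 rises to a double bond. As drawn, from left to right, this step is a [1,5]-sigmatropic shift of a silyl group around a cyclopentadiene ring.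

From the structures one would expect silicon to bridge C9 and C1 easily. The forecaster reasoned that large polarizable orbitals and a weak bond to carbon should ease the move. The forecaster thought the oxazole ring on C1 would push the barrier slightly above the intrinsic value. The forecaster argued that the product should lie above the reactant. It reasoned that the oxazole ring would lose its conjugation with the diene on a saturated C1. It reasoned that sharing C1 with the trimethylsilyl group would add to the cost.

Now the height of the climb. Barriers are counted from the reactant at its lowest located minimum; unless something else is named they are given in electronic energy, in the gas phase, at ωB97M-V/def2-TZVP//B3LYP-D3(BJ)/def2-SVP. The calculation gives a barrier of 14.0 kcal/mol in electronic energy above the reactant at its lowest located minimum at ωB97M-V/def2-TZVP//B3LYP-D3(BJ)/def2-SVP in the gas phase. The blind forecast of 17.0 kcal/mol for the barrier in electronic energy above the reactant at its lowest located minimum at ωB97M-V/def2-TZVP//B3LYP-D3(BJ)/def2-SVP in the gas phase was 3.0 kcal/mol too high.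

That is the bare electronic number, so next come the other kinds of energy. With zero-point energy the step shows a barrier of 13.9 kcal/mol in electronic energy with zero-point energy above the reactant at its lowest located minimum at ωB97M-V/def2-TZVP//B3LYP-D3(BJ)/def2-SVP in the gas phase. The enthalpy of activation is the enthalpy of the saddle point minus that of the reactant, which means electronic energy plus zero-point energy plus the thermal terms. For enthalpy the step has a barrier of 13.4 kcal/mol in enthalpy above the reactant at its lowest located minimum at ωB97M-V/def2-TZVP//B3LYP-D3(BJ)/def2-SVP in the gas phase. Free energy brings a barrier of 15.1 kcal/mol in free energy (harmonic, 1 atm) above the reactant at its lowest located minimum at ωB97M-V/def2-TZVP//B3LYP-D3(BJ)/def2-SVP in the gas phase. The treatment of the low modes gives a barrier of 14.7 kcal/mol in free energy (low modes after Grimme, 1 atm) above the reactant at its lowest located minimum at ωB97M-V/def2-TZVP//B3LYP-D3(BJ)/def2-SVP in the gas phase. On the molar standard state the harmonic treatment stands at a barrier of 15.1 kcal/mol in free energy (harmonic, 1 M) above the reactant at its lowest located minimum at ωB97M-V/def2-TZVP//B3LYP-D3(BJ)/def2-SVP in the gas phase. The low-mode treatment on that state stands at a barrier of 14.7 kcal/mol in free energy (low modes after Grimme, 1 M) above the reactant at its lowest located minimum at ωB97M-V/def2-TZVP//B3LYP-D3(BJ)/def2-SVP in the gas phase.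

Next I keep the structures and change the method. On the geometries optimised at B3LYP-D3(BJ)/def2-SVP, the saddle point's and those of the minima on both sides, the barrier in electronic energy above the reactant at its lowest located minimum in the gas phase comes to 16.8 kcal/mol at B3LYP-D3(BJ)/def2-SVP, 17.2 kcal/mol at B3LYP-D3(BJ)/6-31G(d), 13.4 kcal/mol at M06-2X/6-311+G(d,p) and 14.0 kcal/mol at ωB97M-V/def2-TZVP. Now the shifts, one at a time. Set against B3LYP-D3(BJ)/def2-SVP, B3LYP-D3(BJ)/6-31G(d)//B3LYP-D3(BJ)/def2-SVP moves the barrier, counted from the reactant at its lowest located minimum, by 0.4 kcal/mol, which counts as about the same, both in electronic energy in the gas phase. Then the other one: set against B3LYP-D3(BJ)/def2-SVP, M06-2X/6-311+G(d,p)//B3LYP-D3(BJ)/def2-SVP lowers the barrier, counted from the reactant at its lowest located minimum, by 3.4 kcal/mol, both in electronic energy in the gas phase.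

Solvent comes last, starting with one medium and its two models. Going from the gas phase to a conductor-like polarizable continuum model of toluene at B3LYP-D3(BJ)/def2-SVP, in electronic energy, moves the barrier, counted from the reactant at its lowest located minimum, by 0.2 kcal/mol, which counts as about the same. Going from the gas phase to the SMD (solvation model based on density) continuum model of toluene at B3LYP-D3(BJ)/def2-SVP, in electronic energy, moves the barrier, counted from the reactant at its lowest located minimum, by 0.0 kcal/mol, which counts as about the same. Now the second medium. Going from the gas phase to a conductor-like polarizable continuum model of acetonitrile at B3LYP-D3(BJ)/def2-SVP, in electronic energy, moves the barrier, counted from the reactant at its lowest located minimum, by 0.4 kcal/mol, which counts as about the same. Going from the gas phase to the SMD (solvation model based on density) continuum model of acetonitrile at B3LYP-D3(BJ)/def2-SVP, in electronic energy, moves the barrier, counted from the reactant at its lowest located minimum, by 0.5 kcal/mol, which counts as about the same.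

Last, where the step leads. The step ends at a 4.2 kcal/mol reaction energy in electronic energy between the minima at the two ends of the path at ωB97M-V/def2-TZVP//B3LYP-D3(BJ)/def2-SVP in the gas phase. The two sides show a 4.2 kcal/mol reaction energy in electronic energy between the separate, relaxed molecules of the two sides at ωB97M-V/def2-TZVP//B3LYP-D3(BJ)/def2-SVP in the gas phase. The geometry's own method has a 7.3 kcal/mol reaction energy in electronic energy between the minima at the two ends of the path at B3LYP-D3(BJ)/def2-SVP in the gas phase. The blind forecast of 4.0 kcal/mol for the reaction energy in electronic energy between the separate, relaxed molecules of the two sides at ωB97M-V/def2-TZVP//B3LYP-D3(BJ)/def2-SVP in the gas phase was 0.2 kcal/mol too low, which counts as a hit.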